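Bonds first, and here is the step. `[Au+:4]<-1(<-[P:1](C)(C)C)<-[C:5](#[CH:6]1)CN[C:3](=[O:2])C[C@@H]1CCCN1c1ccc(Oc2ccccc2)cc1>>[Au:4](/[CH:6]=[C:5]1/[O:2][C:3](C[C@H]2N(CCC2)c2ccc(Oc3ccccc3)cc2)=[NH+]C1)<-[P:1](C)(C)C`. As the drawing has it, C5-O2 forms while Au4-C5 breaks. The step is the attack of an amide oxygen on an alkyne bound to gold. In the starting complex Au4 holds trimethylphosphine. The gold also holds the alkyne carbons C5 and C6 side-on; C6 carries a hydrogen, and a methylene on C5 leads through nitrogen to the amide carbon C3, whose chain ends in a pyrrolidine ring with a phenoxy-bearing aryl group on its nitrogen. The source of both energies and geometries is OrbMol v2, which is a neural network potential. The system carries a single positive charge overall, with no counterion.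

The forecaster saw the drawing, the kind of step, the method and a note on the starting form, and no number. The forecaster pictured a linear, strongly electrophilic gold cation, tempered only slightly by the compact donor phosphine, with the terminal alkyne already slipped toward C6, which left C5 with the weaker hold and the greater positive character. The forecaster judged that attack by O2 at C5 was easy, as the amide oxygen was a strong neutral nucleophile and the tether offered a five-membered ring by an exo closure, with a good approach across from the metal. The costs it counted were folding the chain, bending the alkyne and slipping the gold fully onto C6, and it judged them cheap, with charge passing from the metal onto the O2-C3 unit and its nitrogen. It gave the aniline and phenoxy groups only a remote role, perhaps some contacts that stabilised the starting conformer and raised the apparent barrier a little. It called the step clearly downhill, a carbon-carbon pi bond traded for strong carbon-oxygen and gold-vinyl sigma bonds, with ring strain and lost amide resonance paying back part of the gain. The forecaster reasoned that a small barrier and a downhill step implied an early saddle point, with the bond between C5 and O2 still long and Au4-C5 already stretched, as slippage ran ahead of bond formation.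

On to the calculation. OrbMol v2 approximates ωB97M-V/def2-TZVPD; a small network trained at this level on like steps corrected the electronic energies. Energies come first in these notes. The scale is gas-phase electronic energy, from the first minimum, where nothing else is named. The path climbs to a saddle point 2.4 kcal/mol above the start in electronic energy. The path was traced from a single starting conformer. The guess for the barrier in electronic energy, 8.0 kcal/mol, lay 5.6 kcal/mol too high. Counted from the start, the final form is 13.0 kcal/mol lower in electronic energy. The guess of -17.0 kcal/mol for the end minus the start in electronic energy came out 4.0 kcal/mol too low. The thermal terms come from the uncorrected potential. The free energy side adds 2.6 kcal/mol as the free energy of activation at 298 K and one atmosphere (low modes treated after Grimme). The free energy of the step at 298 K comes to -11.1 kcal/mol. One barrier of the step, forward or back, lies near the error of the method.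

Geometry next, starting at the metal. Au4-C6 is 2.22 Å in the reactant form, 2.13 Å at the saddle point and 2.06 Å in the product form. The angle P1-Au4-C6 is 171° at the transition state and 174° in the product form. The angle Au4-C6-C5 is 83° in the reactant form, 107° at the transition state and 124° in the product form. C6-C5 measures 1.24 Å at the saddle, against 1.22 Å in the reactant form and 1.31 Å in the product form. O2-C3 is 1.22 Å in the reactant form, 1.23 Å in the transition state and 1.29 Å in the product form. Last come the bonds from the opening lines. C5-O2 passes from 2.16 Å at the saddle to 1.47 Å in the product form. On C5-O2 at the transition state the forecaster offered 2.05 Å, which is 0.11 Å too short. Au4-C5 stands at 2.75 Å in the transition structure, against 2.40 Å in the reactant form and 2.99 Å in the product form. The guess for Au4-C5 in the transition state, 2.70 Å, turned out 0.05 Å too short.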